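`O=[C:1]1[CH2:2]/[C:9](=C\c2ccoc2)[O:3]1`

Look at the ring before anything else. It has four atoms: C1, C2, C9 and O3. C1 carries the carbonyl oxygen and is bonded to C2 and O3. C2 is a plain methylene between C1 and C9. C9 holds the exocyclic double bond, and the outer carbon of that double bond bears the furan ring. The reaction as drawn is `O=[C:1]1[CH2:2]/[C:9](=C\c2ccoc2)[O:3]1>>O=[C:1]=[O:3].C(c1ccoc1)=[C:9]=[CH2:2]`.

As drawn, from left to right, this step is a loss of carbon dioxide from a 4-alkylidene beta-lactone to an allene.

Two ring bonds break, C2-C1 and O3-C9. C1-O3 rises to a double bond in the carbon dioxide, and C2-C9 rises to a double bond in the allene `C=C=Cc1ccoc1`.

Which bond should go first? The forecaster reasoned that stretching C2-C1 would put positive charge on C1, with help from the lone pairs of O3. It reasoned that the negative charge left on C2 would spread through C9 into the furan ring. The forecaster judged that stretching O3-C9 first would leave an uncomfortable positive charge on C9. So C2-C1 was expected to lengthen first, with O3-C9 following in the same motion. The forecaster expected a path in one stage with no intermediate. It reasoned that a good part of both bonds would have to loosen before the allene could start to form, so the transition state should be roughly central. The forecaster thought the exocyclic double bond and the furan ring would lower the barrier by easing the charge separation and by giving the allene extended conjugation.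

Now for the numbers. The level is B3LYP-D3(BJ)/def2-SVP in the gas phase and the energies are given in electronic energy, unless something else is named; a barrier is counted from the minimum at the reactant end of the path. The bond orders are of Wiberg's kind, in the IAO basis.

Begin by watching C2-C1 and O3-C9. 2% into the stretch of the path in which the bonds change, the electronic energy at B3LYP-D3(BJ)/def2-SVP in the gas phase stands at 9.2 kcal/mol above the minimum at the reactant end of the path; C2-C1 is 1.53 Å long (bond order 0.93), O3-C9 is 1.57 Å long (0.88).

Where does the transition state lie? The transition state lies at 58% of the stretch of the path in which the bonds change. The blind forecast that the transition state would be central does not hold: the two breaking bonds have made 61% of their change in bond order at the transition state, on average: by that measure (under 40% early, over 60% late) it is late; where it lies on the way, in per cent of the stretch, is another measure.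

The calculation gives a 51.9 kcal/mol barrier in electronic energy above the minimum at the reactant end of the path at ωB97M-V/def2-TZVP//B3LYP-D3(BJ)/def2-SVP in the gas phase at the transition state. Beside that figure it gives a 48.8 kcal/mol barrier in electronic energy above the minimum at the reactant end of the path at B3LYP-D3(BJ)/def2-SVP in the gas phase. The blind forecast of 33.0 kcal/mol for the barrier in electronic energy above the minimum at the reactant end of the path at B3LYP-D3(BJ)/def2-SVP in the gas phase lies 15.8 kcal/mol under the calculated value.

Do the two bonds change together or one after the other? The blind forecast that C2-C1 would change before O3-C9 along the path does not hold: along the path O3-C9 changes before C2-C1. O3-C9 is half changed at 43% of the stretch of the path in which the bonds change, and C2-C1 is half changed at 60% of that stretch.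

The overall shape of the path comes next. The blind forecast that the path would run in one stage holds: the path has a single stage.

Back to C2-C1 and O3-C9. 96% into the stretch of the path in which the bonds change, the electronic energy at B3LYP-D3(BJ)/def2-SVP in the gas phase stands at 24.3 kcal/mol above the minimum at the reactant end of the path; C2-C1 is 2.20 Å long (bond order 0.10), O3-C9 is 2.34 Å long (0.02). The point at 96% of that stretch is not the path's end: its energy stands 27.0 kcal/mol above the minimum at the product end of the path. The step has a reaction energy of -2.7 kcal/mol in electronic energy between the minima at the two ends of the path at B3LYP-D3(BJ)/def2-SVP in the gas phase.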